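`CC(C)[C:3]1=[C:8](C)[CH2:6]N(C)[CH2:5]1>>CC(C)[c:3]1[c:8](C)[cH:6]n(C)[cH:5]1.[H][H]`

`CN1[CH2:5][C:3](Br)=[C:8](C)[CH2:6]1>>Cn1[cH:5][c:3](Br)[c:8](C)[cH:6]1.[H][H]`

Each of the two reactions drawn here, read from left to right, is a loss of dihydrogen from a five-membered ring (a 1,4-elimination across the ring).

Put a bromine atom on C3 where the isopropyl group stands, and the isopropyl member becomes the bromo member; that is the single change between the two structures. Both starting materials are dihydropyrroles: a five-membered ring made of the nitrogen, C5, C3, C8 and C6, with a double bond between C3 and C8. The nitrogen carries a methyl group, and so does C8. C5 and C6 are the two ring methylene carbons, each bonded to the nitrogen; H5 stands on C5 and H6 on C6, and each of these carbons keeps its other hydrogen.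

In both reactions H5-C5 breaks, C6-H6 breaks, and H5-H6 forms. Within the ring, C5-C3 rises to a double bond, C8-C6 rises to a double bond, and C3-C8 drops to a single bond. The changed group sits on C3, a carbon that loses no hydrogen and is bonded directly to C5, which gives up H5. The products are dihydrogen and a pyrrole, with the changed group still on C3: the isopropyl group in the isopropyl member, the bromine atom in the bromo member.

The level and the medium stay the same throughout: B3LYP-D3(BJ)/def2-SVP, in the gas phase; gaps of 1.0 kcal/mol or less are left uncalled; both kinds of energy rest on the geometries computed at B3LYP-D3(BJ)/def2-SVP, and the harmonic frequencies are computed there too; for either member a barrier is the height above the reactant at its lowest located minimum; for the free energies every molecule counts as an ideal gas at 1 atm and 298.15 K.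

In electronic energy, the isopropyl member has a barrier of 46.3 kcal/mol and the bromo member one of 47.5 kcal/mol: the isopropyl member has the lower barrier, by 1.2 kcal/mol.

For the isopropyl member the barrier in free energy is 41.8 kcal/mol, for the bromo member it is 43.3 kcal/mol; the gap is 1.5 kcal/mol, and the lower barrier is the isopropyl member's.

The isopropyl member's barrier moves by -4.5 kcal/mol from electronic energy to free energy, the bromo member's by -4.2 kcal/mol; the gap, the bromo member's barrier less the isopropyl member's, goes from +1.2 kcal/mol to +1.5 kcal/mol: a move of 0.3 kcal/mol.

Among 245 counted pairs that 213 reactions of the class form, 4.0 kcal/mol is the median size of a barrier's move and 0.3 kcal/mol that of a gap's; eight of ten gaps move by 0.6 kcal/mol or less; among the 72 pairs with a called gap in electronic energy the order is the same in free energy for 52, the other way round for none and too close to call for 20; this pair is among those counted.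

If a further pair of this class is in question, the estimate of the gap in free energy is the gap in electronic energy, to within 0.6 kcal/mol in eight cases of ten; the barriers themselves move at least twice as far: 4.0 kcal/mol in the median against 0.3 kcal/mol; how true the harmonic treatment is lies outside these numbers.

This pair's own move of the gap, 0.3 kcal/mol, lies within the 0.6 kcal/mol that covers eight cases of ten; the isopropyl member has the lower barrier in electronic energy and in free energy alike: the order holds.

How often such an estimate holds was counted on some computed cases of the class; for further cases it may hold less often.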